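`[N-:7]=[N+:6]=[O:9].C[Si](C)(C)CC[C:4]#[CH:1]`

Which bonds have to be made and broken between O9, C4, N7 and C1 in `[N-:7]=[N+:6]=[O:9].C[Si](C)(C)CC[C:4]#[CH:1]>>C[Si](C)(C)CC[c:4]1[o:9][n:6][n:7][cH:1]1`? The step drawn here, read from left to right, is a 1,3-dipolar cycloaddition of nitrous oxide to an alkyne. What are the two molecules? Nitrous oxide, `[N-:7]=[N+:6]=[O:9]`, is a chain of three atoms: N7 at one end with the formal negative charge, N6 in the middle with the formal positive charge, and O9 at the other end. The alkyne, `[CH:1]#[C:4]CC[Si](C)(C)C`, has C1 as its terminal carbon, carrying one hydrogen, and C4 as its internal carbon, carrying a two-carbon chain that ends in a trimethylsilyl group. Which end bonds to which carbon? O9-C4 forms at the substituted carbon, and N7-C1 forms at the carbon with the hydrogen. You see no bond break outright: in the product, `C[Si](C)(C)CC[c:4]1[cH:1][n:7][n:6][o:9]1`, the triple bond C4-C1 appears as a ring bond, and so do O9-N6 and N6-N7, both drawn double in nitrous oxide. That drawn ring has five atoms. Neither nitrogen carries a formal charge in the product. The level is B3LYP-D3(BJ)/def2-SVP throughout, and the kind of energy is electronic; each barrier stands above the separated molecules; a solvent model enters by single points alone, on the geometries optimised in the gas phase. For this step the calculation gives a barrier of 22.0 kcal/mol in the gas phase and of 23.0 kcal/mol in a conductor-like polarizable continuum model of toluene, a shift of +1.0 kcal/mol with the change of medium. In the class as counted, 99 steps, a median shift of +1.0 kcal/mol is found, and a span of +0.8 kcal/mol to +1.3 kcal/mol for eight of ten; this step, itself counted, lies within that span. Where a further step of this class comes in, the barrier in the conductor-like model of toluene is estimated as the one in the gas phase plus 1.0 kcal/mol, the margin being 0.3 kcal/mol, the farthest that the span runs from its median; such a margin leaves the continuum model's own error aside. Put to this step, the rule gives 22.0 kcal/mol plus 1.0 kcal/mol, or 23.0 kcal/mol: to the tenth the barrier computed in the conductor-like model of toluene; without the 1.0 kcal/mol of the rule the gap is 1.0 kcal/mol.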